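`O=[c:5]1[o:7][c:6](-c2cccc(C3CCCC3)c2)[n:9][s:2]1`

A carbonyl oxygen sits on C5, which stands between S2 and O7. An aryl group sits on C6, which stands between O7 and N9, and a cyclopentyl group sits meta on that aryl ring. S2 and N9 are bonded to each other. That closes a five-membered ring. The step is drawn as `O=[c:5]1[o:7][c:6](-c2cccc(C3CCCC3)c2)[n:9][s:2]1>>O=[C:5]=[O:7].c1cc(C2CCCC2)cc([C:6]#[N+:9][S-:2])c1`. Two ring bonds break, C6-O7 and S2-C5. C5 and O7 end up in carbon dioxide, and C6, N9 and S2 stay joined in the other fragment. The step drawn here, read from left to right, is a loss of carbon dioxide from a 1,3,4-oxathiazol-2-one to a nitrile sulfide.

The forecaster reasoned that both fragments would be closed-shell and that the electron count would allow a cyclic reorganization. It concluded that a single concerted transition state should join the two ends, with no ring-opened intermediate. The two breaking bonds should not be equivalent. The forecaster pictured S2-C5 as long and weakly held. It expected the cleavage of that bond to let the carbonyl relax toward linear carbon dioxide. The forecaster reasoned that C6-O7 would have partial double-bond character from ester-like delocalization and would resist stretching longer. The forecaster concluded that S2-C5 would run ahead of C6-O7. The forecaster reasoned that the large driving force from forming carbon dioxide would put the transition state roughly midway. The forecaster judged that the aryl group should lower the barrier slightly and that the ring would need heating.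

For the energies, barriers are counted from the minimum at the reactant end of the path; unless something else is named they are given in electronic energy, in the gas phase, at B3LYP-D3(BJ)/def2-SVP. Charges are IAO charges and bond orders are Wiberg bond orders in the IAO basis. The bonds to watch along the path are C6-O7 and S2-C5. 2% into the stretch of the path in which the bonds change, the electronic energy at B3LYP-D3(BJ)/def2-SVP in the gas phase stands at 6.0 kcal/mol above the minimum at the reactant end of the path; C6-O7 is 1.46 Å long (bond order 0.96), S2-C5 is 1.84 Å long (0.98).

Where does the transition state lie? The transition state comes at 48% of the stretch of the path in which the bonds change. The blind forecast that the transition state would be central does not hold: judged by how far the bond changes have come, the transition state is late.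

How high is that saddle point? The calculation gives a barrier of 33.4 kcal/mol in electronic energy above the minimum at the reactant end of the path at B3LYP-D3(BJ)/def2-SVP in the gas phase. Beside it stands a barrier of 40.9 kcal/mol in electronic energy above the minimum at the reactant end of the path at ωB97M-V/def2-TZVP//B3LYP-D3(BJ)/def2-SVP in the gas phase. The blind forecast of 33.0 kcal/mol for the barrier in electronic energy above the minimum at the reactant end of the path at B3LYP-D3(BJ)/def2-SVP in the gas phase lies 0.4 kcal/mol under the calculated value and counts as a hit.

Do C6-O7 and S2-C5 change together or one after the other? The blind forecast that S2-C5 would change before C6-O7 along the path does not hold: along the path S2-C5 lags behind C6-O7. C6-O7 reaches half of its change at 32% of the stretch of the path in which the bonds change, and S2-C5 reaches half of its change at 48% of that stretch. Now the shape of the path: the blind forecast that the path would run in one stage holds: along the path the bonds change in one stage.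

The same two bonds, C6-O7 and S2-C5, come up once more beyond the saddle point. 98% into the stretch of the path in which the bonds change, the electronic energy at B3LYP-D3(BJ)/def2-SVP in the gas phase stands at 18.8 kcal/mol above the minimum at the reactant end of the path; C6-O7 is 2.49 Å long (bond order 0.02), S2-C5 is 2.70 Å long (0.11). The point at 98% of that stretch is not the path's end: its energy stands 10.5 kcal/mol above the minimum at the product end of the path. The step has an 8.3 kcal/mol reaction energy in electronic energy between the minima at the two ends of the path at B3LYP-D3(BJ)/def2-SVP in the gas phase. The forecaster's expectation of a large driving force does not hold in electronic energy at this level: between those minima the step is uphill.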